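The starting ring `O[c:9]1[n:8][cH:2][nH:3][cH:1]1` is a five-membered ring with two nitrogens. C9 carries the hydroxyl group and sits between the ring nitrogen N8 and the carbon C1. C1 carries the hydrogen H1, and its other neighbour is N3, the nitrogen that bears a hydrogen of its own. C2, with one hydrogen, lies between N3 and N8.

In the product `O[C@H:9]1[N:8]=[CH:2][NH+:3]=[C-:1]1` the hydrogen H1 has moved to the neighbouring carbon. The bond C1-H1 breaks and the bond C9-H1 forms. C9 now holds four single bonds: to the hydroxyl oxygen, to the former H1, to N8 and to C1. As drawn, C1 is left with a formal negative charge and N3 takes a formal positive one. The bond C1-N3 rises to a double bond and C2-N8 rises to a double bond.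

At the saddle point the three atoms C1, H1 and C9 form a ring, with the hydrogen bridging the two carbons, and some of the changing bonds lie outside that ring. This saddle point and the minima on both sides of it were optimised at B3LYP-D3(BJ)/def2-SVP; every other level is a single point on those geometries.

A synthetic chemist who meets a barrier in a paper meets it at some level. What does going from the geometry's own level to each of the other levels do to the barrier of this hydrogen shift? What does the dispersion term contribute? And how high is the barrier at each level?

A word on conventions comes before any energy: the level is B3LYP-D3(BJ)/def2-SVP in the gas phase and the energies are given in electronic energy, unless something else is named; a barrier is counted from the minimum at the reactant end of the path.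

The dispersion term comes up for this hydrogen shift as an item of its own: at B3LYP-D3(BJ)/def2-SVP, in electronic energy, the D3(BJ) dispersion term moves the barrier, counted from the minimum at the reactant end of the path, by 0.2 kcal/mol, which counts as about the same.

Next the two levels with the other basis set. For this saddle point, set against B3LYP-D3(BJ)/def2-SVP, M06-2X/def2-TZVP//B3LYP-D3(BJ)/def2-SVP lowers the barrier, counted from the minimum at the reactant end of the path, by 2.3 kcal/mol, both in electronic energy in the gas phase. Going on, set against B3LYP-D3(BJ)/def2-SVP, ωB97M-V/def2-TZVP//B3LYP-D3(BJ)/def2-SVP lowers the barrier, counted from the minimum at the reactant end of the path, by 4.8 kcal/mol, both in electronic energy in the gas phase.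

Now the barriers themselves, in the same order of levels. Without the dispersion term the hydrogen shift has a 69.8 kcal/mol barrier in electronic energy above the minimum at the reactant end of the path at B3LYP/def2-SVP//B3LYP-D3(BJ)/def2-SVP in the gas phase. Then the calculation gives a 67.3 kcal/mol barrier in electronic energy above the minimum at the reactant end of the path at M06-2X/def2-TZVP//B3LYP-D3(BJ)/def2-SVP in the gas phase. The third single point yields a 64.9 kcal/mol barrier in electronic energy above the minimum at the reactant end of the path at ωB97M-V/def2-TZVP//B3LYP-D3(BJ)/def2-SVP in the gas phase.

What remains is the energy of the product side. For the geometry's own level the computed value is a reaction energy of 62.7 kcal/mol in electronic energy between the minima at the two ends of the path at B3LYP-D3(BJ)/def2-SVP in the gas phase. With the dispersion term left out the step has a reaction energy of 62.9 kcal/mol in electronic energy between the minima at the two ends of the path at B3LYP/def2-SVP//B3LYP-D3(BJ)/def2-SVP in the gas phase. The next single points put the step at a reaction energy of 60.0 kcal/mol in electronic energy between the minima at the two ends of the path at M06-2X/def2-TZVP//B3LYP-D3(BJ)/def2-SVP in the gas phase. The remaining set of single points assigns the step a reaction energy of 57.1 kcal/mol in electronic energy between the minima at the two ends of the path at ωB97M-V/def2-TZVP//B3LYP-D3(BJ)/def2-SVP in the gas phase.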